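Bonds to make and break, read off `O=[C:1]=[CH2:8].CC(Cl)=[C:7]=[O:3]>>C/C(Cl)=[C:7]1\[CH2:8][C:1](=O)[O:3]1`: C8-C7 and C1-O3 form, while C8-C1 and C7-O3 each drops to a single bond. The step drawn here, read from left to right, is a [2+2] cycloaddition of two ketenes to a 4-alkylidene beta-lactone (the diketene type). On the left stand two ketenes. `[CH2:8]=[C:1]=O` is the bare one: C8 is a methylene end with two hydrogens, double-bonded to C1, and C1 carries an unlabelled oxygen. `CC(Cl)=[C:7]=[O:3]` is the substituted one, with C7 double-bonded to O3 and to a carbon bearing a methyl group and a chlorine. No bond breaks outright as drawn. On the right stands one molecule, `C/C(Cl)=[C:7]1\[CH2:8][C:1](=O)[O:3]1`, with a four-membered ring of three carbons and one oxygen. C8 is the ring methylene between C7 and C1, and O3 is the ring oxygen between C7 and C1. C1 is the carbonyl carbon of the lactone, and C7 is the ring carbon with the exocyclic double bond. One set of geometries, optimised at B3LYP-D3(BJ)/def2-SVP, serves both levels; all energies are electronic energies in the gas phase; reaction energies are differences between the separate, relaxed molecules of the two sides. From B3LYP-D3(BJ)/def2-SVP to B3LYP-D3(BJ)/def2-TZVP this step's reaction energy goes from -33.9 kcal/mol to -28.1 kcal/mol, a shift of +5.8 kcal/mol. Within the class, over 134 counted steps, the shift has a median of +6.4 kcal/mol, eight of ten from +5.9 kcal/mol to +7.2 kcal/mol; this step, one of those counted, lies under that span. As to a further step of the class, add 6.4 kcal/mol to its reaction energy at B3LYP-D3(BJ)/def2-SVP to estimate the one at B3LYP-D3(BJ)/def2-TZVP, give or take 0.8 kcal/mol (how far that span reaches from its median); that margin is on the change of level alone. This step by the rule: -33.9 kcal/mol plus 6.4 kcal/mol comes to -27.5 kcal/mol, where B3LYP-D3(BJ)/def2-TZVP gives -28.1 kcal/mol, a gap of 0.6 kcal/mol, inside the margin; a step beyond the span's end nearer the median can still lie inside the margin, which is the span's longer side. For steps of this kind the more reliable ωB97M-V/def2-TZVP puts the reaction energy about 7 kcal/mol lower than B3LYP-D3(BJ)/def2-TZVP does, which would make it about -35 kcal/mol for this step.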